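A forecaster had the drawn structures in front of it, the bonds that change, the level of theory, the medium and the question, and it had no number from the calculation. The drawing is this: `C/[CH:3]=[CH:10]/c1ccccc1F.C[C:5](=[O:9])[O:4][OH:2]>>C[C@H:3]1[C@H:10](c2ccccc2F)[O:2]1.C[C:5]([OH:9])=[O:4]`. As drawn, from left to right, this step is an epoxidation of an alkene by a peracid (the Prilezhaev reaction). Partner A is `C/[CH:3]=[CH:10]/c1ccccc1F`, which bears C3 and C10, and partner B is `C[C:5](=[O:9])[O:4][OH:2]`, which bears O2, O4, C5, H2 and O9.

Partner A carries a methyl group on C3 and a fluorinated benzene ring on C10, with the fluorine ortho to the point of attachment, and a double bond joins C3 and C10. Partner B is a chain: a methyl group on the carbonyl carbon C5, the carbonyl oxygen O9, then O4 on C5, O2 on O4 and H2 on O2. One product, `C[C@@H:3]1[O:2][C@H:10]1c1ccccc1F`, holds a three-membered ring of two carbons and one oxygen. The other product is `C[C:5](=[O:4])[OH:9]`. Reading the labels across the arrow, O2 leaves partner B and ends up bonded to both C3 and C10: C3-O2 and C10-O2 form, and O2-O4 breaks. H2 passes from O2 to O9, so O2-H2 breaks and H2-O9 forms. C3-C10 drops to a single bond, O4-C5 rises to a double bond and C5-O9 drops to a single bond. Three questions stand open: how high the barrier is, how long the changing bonds are at the transition state, and where on the path the saddle point lies.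

The forecaster pictured partner A as the nucleophile, pushing its pi density into the antibonding orbital of the oxygen-oxygen bond. The forecaster reasoned that partner B was a reasonably activated oxidant and that partner A was electron-rich enough, and it guessed a barrier above the complex from these two judgements. The forecaster reasoned that the aryl group on C10 would stabilise developing positive character there, so that the forming bond to C10 should lag behind C3-O2. It reasoned that C3-O2 would still be long at the transition state. The forecaster pictured H2 as still essentially bonded to O2, with the proton transfer only beginning and O2-H2 slightly stretched. The forecaster concluded that the transition state would be early, since the heavy-atom bond changes should be only partial and the proton should have hardly moved.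

In the calculation, partner A offers the HOMO of partner A at -6.1 eV at B3LYP-D3(BJ)/def2-SVP, and partner B offers the LUMO of partner B at -0.4 eV at B3LYP-D3(BJ)/def2-SVP. The gap from the HOMO of partner B to the LUMO of partner A at B3LYP-D3(BJ)/def2-SVP, 6.6 eV, is larger than the gap from the HOMO of partner A to the LUMO of partner B at B3LYP-D3(BJ)/def2-SVP, 5.7 eV. Unless something else is named, barriers are counted from the complex of the two partners and given in electronic energy, in the gas phase, at ωB97M-V/def2-TZVP//B3LYP-D3(BJ)/def2-SVP. Reaching the saddle point costs each partner a distortion: the electronic distortion energy of partner A at B3LYP-D3(BJ)/def2-SVP in the gas phase, 2.5 kcal/mol, is smaller than that of partner B, 25.3 kcal/mol. Against that cost stands an electronic interaction energy of -17.4 kcal/mol between the two distorted partners at the transition state at B3LYP-D3(BJ)/def2-SVP in the gas phase. How high is the barrier itself? Level after level on the same structures (the saddle point and the minima on both sides, from B3LYP-D3(BJ)/def2-SVP), the barrier in electronic energy above the complex of the two partners in the gas phase reads 17.0 kcal/mol at B3LYP-D3(BJ)/def2-SVP, 15.6 kcal/mol at B3LYP/6-31G(d), 24.3 kcal/mol at ωB97X-D/6-311+G(d,p), 26.5 kcal/mol at ωB97X-D/def2-TZVP and 27.6 kcal/mol at ωB97M-V/def2-TZVP. The blind forecast of 16.0 kcal/mol for the barrier in electronic energy above the complex of the two partners at ωB97M-V/def2-TZVP//B3LYP-D3(BJ)/def2-SVP in the gas phase came out 11.6 kcal/mol too low. Across the whole step the calculation has a reaction energy of -54.9 kcal/mol in electronic energy between the minima at the two ends of the path at ωB97M-V/def2-TZVP//B3LYP-D3(BJ)/def2-SVP in the gas phase.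

The optimised saddle point has C3-O2 measuring 1.95 Å at the transition state, and the epoxide ring closes at C3-O2 measuring 1.44 Å at the product end of the path. The blind forecast of 2.03 Å for C3-O2 at the transition state came out 0.08 Å too long, which counts as a hit. At the other carbon the structure shows C10-O2 measuring 2.28 Å, with C10-O2 measuring 1.43 Å at the product end of the path. The hydroxyl group of partner B starts with O2-H2 measuring 0.99 Å at the reactant end of the path and arrives at O2-H2 measuring 1.01 Å at the transition state. The forecast of 1.02 Å for O2-H2 came out 0.01 Å too long, which counts as a hit. The carbonyl oxygen stands off from the proton, with H2-O9 measuring 1.65 Å. The peroxide link starts with O2-O4 measuring 1.43 Å at the reactant end of the path and arrives at O2-O4 measuring 1.82 Å at the transition state.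

Charges are IAO charges and bond orders are Wiberg bond orders in the IAO basis, at B3LYP-D3(BJ)/def2-SVP. The saddle point carries C3-O2 with a bond order of 0.36 at the transition state, C10-O2 with a bond order of 0.20 and O2-O4 with a bond order of 0.52. Partner A has given up 0.32 e of charge at the transition state, and partner B has taken up 0.32 e of charge at the transition state. Within partner B the calculation places O4 with a charge of -0.16 e at the reactant end of the path, then O4 with a charge of -0.33 e at the transition state. Along the path the bonds change in one stage. O2-O4 has made 47% of its change in bond order at the transition state, and C3-O2 has made 39% of its change in bond order. C10-O2 has made 21% of its change in bond order, H2-O9 has made 13% of its change in bond order, and O2-H2 has made 8% of its change in bond order. On average the several forming and breaking bonds stand at 26% of their change in bond order. As for the place of the saddle point on the path, the blind forecast that the transition state would be early holds: the saddle point is early.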